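In `C1COC([C:4]#[N+:5][S-:3])O1.Fc1cc(F)cc([C:7]#[N:1])c1>>Fc1cc(F)cc(-[c:7]2[s:3][n:5][c:4](C3OCCO3)[n:1]2)c1`, the bonds C4-N1 and S3-C7 have to form, while C4-N5 and N1-C7, each drawn as a triple bond on the left, end up as bonds of a ring on the right. As drawn, from left to right, this step is a 1,3-dipolar cycloaddition of a nitrile sulfide to a cyano group. Partner A is `[S-:3][N+:5]#[C:4]C1OCCO1`, which bears S3, C4 and N5, and partner B is `[N:1]#[C:7]c1cc(F)cc(F)c1`, which bears N1 and C7. The drawing gives N5 a formal positive charge and S3 a formal negative charge; partner B carries no formal charge. The new ring of the product has five atoms: one sulfur, two nitrogens and two carbons. Three of these atoms come from partner A and two from partner B. N5 stays between S3 and C4, and N1 stays bonded to C7. C4 carries a saturated ring of two oxygens and three carbons, joined through the carbon that lies between the two oxygens. C7 carries a benzene ring with two fluorines, both meta to C7. Each new bond links an end of partner A to an end of partner B, and this leaves several questions open. How long are the two new bonds at the saddle point? Is one of them further along than the other? Which partner gives up charge on the way there? How high is the climb, and where does the step end?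

The optimised transition state has lengths of 2.10 Å for C4-N1 and 2.64 Å for S3-C7 at the transition state. The finished ring has C4-N1 at 1.37 Å at the product end of the path and S3-C7 at 1.75 Å. For the progress of each bond, the bond orders are of Wiberg's kind, in the IAO basis and the charges are IAO charges, at B3LYP-D3(BJ)/def2-SVP. The bond order of C4-N1 at the transition state, 0.28, and that of S3-C7, 0.25, are about the same. The two drawn triple bonds appear at this point with a bond order of 2.24 for C4-N5 at the transition state and a bond order of 2.56 for N1-C7. In terms of progress, C4-N1 has made 22% of its change in bond order, and S3-C7 has made 21% of its change in bond order. C4-N1 and S3-C7 are about equally far along at the transition state. Along the whole path, the path has a single stage, and the transition state is early.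

The charge question concerns the two partners as wholes. Partner A has given up 0.08 e of charge at the transition state, and partner B has taken up 0.08 e of charge at the transition state. On the sulfur end of partner A, the calculation has S3 with a charge of -0.13 e at the reactant end of the path and S3 with a charge of -0.02 e at the transition state.

The height of the climb comes next. Unless something else is named, barriers are counted from the separated molecules and given in electronic energy, in the gas phase, at PBE0-D3(BJ)/def2-SVP//B3LYP-D3(BJ)/def2-SVP. The step has a barrier that comes to 0.1 kcal/mol in electronic energy above the separated molecules at PBE0-D3(BJ)/def2-SVP//B3LYP-D3(BJ)/def2-SVP in the gas phase. Beside it stands a barrier that comes to 9.8 kcal/mol in electronic energy above the complex of the two partners at PBE0-D3(BJ)/def2-SVP//B3LYP-D3(BJ)/def2-SVP in the gas phase. The depth of the complex is no sharp number here: in a double-zeta basis close partners borrow each other's basis functions, and that lowers both the complex and the transition state by a few kcal/mol against the separated molecules. The step ends with a reaction energy of -68.6 kcal/mol in electronic energy between the separate, relaxed molecules of the two sides at PBE0-D3(BJ)/def2-SVP//B3LYP-D3(BJ)/def2-SVP in the gas phase. On the same geometries the more reliable ωB97M-V/def2-TZVP gives this step a barrier of 13.3 kcal/mol above the complex of the two partners and a reaction energy of -62.7 kcal/mol.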